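What happens to this substituted four-membered ketone, and how high is the barrier on its way?

Let us start with the drawing and read it atom by atom: `C[C:4]1=[C:7](C)[C@H:6](c2ccoc2)[C:9]1=O>>C[C:4](/[C:7](C)=[CH:6]/c1ccoc1)=[C:9]=O`.

On the left stands a ring of four carbon atoms: C4, C7, C6 and C9. C9 carries the carbonyl oxygen and is bonded to C4 and to C6. C6 is the saturated ring carbon, and it bears one hydrogen and a furyl group. C4 and C7 share the ring double bond, and each of them bears a methyl group. So the two ring neighbours of the carbonyl carbon differ: C4 is an alkene carbon with a methyl group, and C6 is a saturated carbon with the furyl group.

On the right the ring is gone. C9 now sits in an open chain, doubly bonded to the oxygen and to C4, and C6 is an alkene carbon that bears the furyl group and one hydrogen. Comparing the two sides, C9-C6 breaks, C9-C4 rises to a double bond, C7-C6 rises to a double bond, and C4-C7 drops to a single bond. One bond breaks and none forms; the other three change their order.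

As drawn, from left to right, this step is an electrocyclic ring opening of a cyclobutenone to a vinylketene.

What would one expect from these structures alone, before any number? The forecaster thought that breaking a carbon-carbon sigma bond in a ring of this kind would be costly. It reasoned that the furyl group and the two methyl groups should bring the barrier down from what a bare ring would require. From these two thoughts the forecaster guessed a figure for the barrier. The forecaster expected the step to be close to thermoneutral, and it reasoned that such a step would have its transition state near the middle of the path. It assumed a concerted process with a single saddle point and no intermediate, so that the path would run in one stage.

Now to the calculation. Throughout what comes, unless something else is named, an energy here is an electronic energy at B3LYP-D3(BJ)/def2-SVP in the gas phase, and a barrier is counted from the minimum at the reactant end of the path. The bond orders are of Wiberg's kind, in the IAO basis and the charges are IAO charges.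

Follow one bond along the path: C9-C6, the ring bond between the carbonyl carbon and the carbon with the furyl group. What does that bond look like on the climb? At 50% of the stretch of the path in which the bonds change the electronic energy at B3LYP-D3(BJ)/def2-SVP in the gas phase is 22.4 kcal/mol above the minimum at the reactant end of the path, with C9-C6 at 2.05 Å (bond order 0.49).

Where does the transition state lie? The transition state lies at 57% of the stretch of the path in which the bonds change. The ring bond has its own mark on that scale: C9-C6 is half changed at 52% of that stretch.

The height of the saddle point is the next question. The calculation finds a 23.0 kcal/mol barrier in electronic energy above the minimum at the reactant end of the path at B3LYP-D3(BJ)/def2-SVP in the gas phase. Beside that figure stands a 27.4 kcal/mol barrier in electronic energy above the minimum at the reactant end of the path at ωB97M-V/def2-TZVP//B3LYP-D3(BJ)/def2-SVP in the gas phase.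

On the height of the climb, the blind forecast of 27.0 kcal/mol for the barrier in electronic energy above the minimum at the reactant end of the path at B3LYP-D3(BJ)/def2-SVP in the gas phase lies 4.0 kcal/mol over the calculated value. For the place of the saddle point on the path, the blind forecast that the transition state would be central holds: judged by how far the bond changes have come, the transition state is central. The forecast that the path would run in one stage holds: the path runs in one stage.

Beyond the saddle point, the same ring bond is the one to look at. At 75% of the stretch of the path in which the bonds change the electronic energy at B3LYP-D3(BJ)/def2-SVP in the gas phase is 19.3 kcal/mol above the minimum at the reactant end of the path, with C9-C6 at 2.31 Å (bond order 0.19). The point at 75% of that stretch is not the path's end: its energy stands 16.2 kcal/mol above the minimum at the product end of the path. The whole step has a reaction energy in electronic energy between the minima at the two ends of the path at B3LYP-D3(BJ)/def2-SVP in the gas phase that comes to 3.1 kcal/mol. At this level, the step lies on the uphill side of the forecaster's guess that it would be close to thermoneutral.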